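Which bonds have to be made, and which broken? Look at the step as drawn, `[CH:4]#[N+:8][CH2-:9].COB(OC)/[CH:6]=[CH:5]/C>>COB(OC)[C@@H:6]1[CH:4]=[N:8][CH2:9][C@H:5]1C`, and you can name them: C4-C6 and C9-C5 are the new bonds, and you find no bond gone outright. As drawn, from left to right, this step is a 1,3-dipolar cycloaddition of a nitrile ylide to an alkene.

What is the ylide, `[CH:4]#[N+:8][CH2-:9]`? It is a chain of three heavy atoms: C4 carries one hydrogen and a triple bond to N8, N8 carries the formal plus charge, and C9 is a methylene end with the formal minus charge. And the alkene, `C/[CH:5]=[CH:6]/B(OC)OC`? C6 carries one hydrogen and a boron atom with two methoxy groups, while C5 carries one hydrogen and a methyl group.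

What stands on the other side, `COB(OC)[C@@H:6]1[CH:4]=[N:8][CH2:9][C@H:5]1C`? You have a neutral five-membered ring of four carbons and one nitrogen. C6-C5 drops to a single bond, and the carbon-nitrogen triple bond of the ylide appears as a double bond between C4 and N8. C9 now links N8 to C5, and the two formal charges are gone. Both C6 and C5 are stereocentres, each drawn with a defined configuration.

Electronic energies in the gas phase are used throughout; the two levels differ in how the energy is computed, not in the structures: the geometries are those of B3LYP-D3(BJ)/def2-SVP; reaction energies are differences between the separate, relaxed molecules of the two sides. The reaction energy of this step is -66.8 kcal/mol at B3LYP-D3(BJ)/def2-SVP, -73.2 kcal/mol at ωB97M-V/def2-TZVP, a shift of -6.4 kcal/mol. Over 262 counted steps of this class, the median shift is -6.6 kcal/mol and eight of ten fall between -7.9 kcal/mol and -5.8 kcal/mol; this step, one of those counted, lies inside that span. For a further step of this class, take 6.6 kcal/mol off the value at B3LYP-D3(BJ)/def2-SVP, and the result estimates that step's reaction energy at ωB97M-V/def2-TZVP, give or take 1.3 kcal/mol (how far that span reaches from its median); the margin is on the shift between the two levels alone, not on how accurate either level is. This step by the rule: -66.8 kcal/mol less 6.6 kcal/mol comes to -73.4 kcal/mol, where ωB97M-V/def2-TZVP gives -73.2 kcal/mol, a gap of 0.2 kcal/mol, inside the margin.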